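The question: for the reaction `C(c1cc(Oc2cccc3[nH]c([nH]c23)=O)ccc1)(=O)N[c:6]1ccc[c:1]([cH:7]1)OC(F)(F)F.[CH3:5]>>c1(C(=O)N[C:6]2C=CC=[C:1]([C@@H:7]2[CH3:5])OC(F)(F)F)cc(ccc1)Oc1c2[nH]c([nH]c2ccc1)=O`, how high does the barrier lie, and how long is C7-C5 at the transition state?

The forecaster had the structures and the changing bonds before it, and it had no number from the calculation. As drawn, the step is an attack of a small carbon radical at a carbon of a six-membered aromatic ring. In the substrate the ring carbon C7 bears a hydrogen and stands between C6, which carries the amide nitrogen, and C1, which carries the trifluoromethoxy group. The methyl radical brings C5, and C7-C5 is the bond that forms. In the product C7 carries both hydrogen and C5, and C6-C7 and C1-C7 are drawn as single bonds.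

The forecaster reasoned that the new carbon-carbon bond would repay what the ring would give up, so the transition state should be early. It reasoned that attack at C7 would place the unpaired spin on C6, C1 and the carbon para to C7, with both substituents on spin-bearing positions. The forecaster expected the amide nitrogen lone pair to give real stabilization at the adjacent radical center. The oxygen of the trifluoromethoxy group was thought to help a little. Its electron-withdrawing character should limit that donation. The forecaster argued that a weakly nucleophilic methyl radical should also be slightly helped by the inductive pull of the trifluoromethoxy group and the amide carbonyl. The two substituents flanking C7 should count against attack there, but the forecaster judged that this effect would be mild at a long forming distance. The forecaster concluded that the activation should outweigh the flanking, and that the early transition state should leave C7-C5 long.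

The neural network potential OrbMol v2 produced structures and energies. The scale is gas-phase electronic energy, from the isolated molecules.

The step as a whole comes with a -21.4 kcal/mol reaction energy between the separate, relaxed molecules of the two sides. This step has a barrier of 4.7 kcal/mol. The blind guess of 7.5 kcal/mol for the barrier was 2.8 kcal/mol too high. The path started from a single initial conformer.

Now the geometry. The ring around C7 shows C6-C7 of length 1.39 Å at the reactant end of the path and C1-C7 measuring 1.38 Å at the path's start. The transition state has a C6-C7 length of 1.42 Å at the saddle and C1-C7 measuring 1.41 Å in the transition structure. The product has a C6-C7 length of 1.51 Å at the product end of the path and C1-C7 measuring 1.49 Å at the product end of the path. The new bond appears there with a C7-C5 separation of 1.55 Å at the product end. The forming bond shows C7-C5 measuring 2.19 Å at the saddle point. The guess of 2.30 Å for C7-C5 turned out 0.11 Å too long. The potential approximates ωB97M-V with def2-TZVPD. A correction fitted to DFT on like steps raised the energy of the separated reactants by four tenths of a kcal/mol.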